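`O=[C:4]=[CH:6]F.FC(F)(F)[CH:1]=[O:9]>>O=[C:4]1[C@@H:6](F)[C@H:1](C(F)(F)F)[O:9]1`

`O=[C:4]=[CH:6]F.C[CH:1]=[O:9]>>C[C@@H:1]1[C@@H:6](F)[C:4](=O)[O:9]1`

Taken from left to right as drawn, each of the two reactions is a [2+2] cycloaddition of a ketene with a carbonyl compound to a beta-lactone.

Same in both the trifluoromethyl member and the methyl member: the left-hand side holds one ketene, where C4 carries the ketene oxygen and C6 carries one fluorine and one hydrogen. Its partner is an aldehyde, with C1 as the aldehyde carbon and O9 as the aldehyde oxygen. The right-hand side of each reaction is a single molecule, a beta-lactone with a four-membered ring. Ring atoms in order: C4, C6, C1, O9, then back to C4. Two bonds form, C6-C1 and C4-O9, and each joins the ketene to the aldehyde. Nothing is gone outright, but two double bonds of the left-hand side are single on the right: C6-C4 drops to a single bond, and C1-O9 drops to a single bond. The one changed group is the substituent on C1: a trifluoromethyl group in the trifluoromethyl member, a methyl group in the methyl member. On the left-hand side it is bonded to the aldehyde carbon C1, which has the double bond to O9. On the right-hand side it is bonded to the ring carbon C1, which has single bonds to O9 and C6. On both sides the group sits directly on an atom whose bonds change.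

Reaction energies are ranked with their signs, the more negative being the lower, and not ranked at 1.0 kcal/mol or less apart; gas phase and electronic energy are common to the four reaction energies; one definition serves both members: right-hand side less left-hand side, taken between the separate, relaxed molecules of the two sides; at neither level is a structure relaxed again: reactants and products stand as optimised at B3LYP-D3(BJ)/def2-SVP.

For the reaction energy at B3LYP/def2-SVP the calculation returns -45.2 kcal/mol for the trifluoromethyl member and -40.6 kcal/mol for the methyl member; the difference comes to 4.6 kcal/mol, and the lower value belongs to the trifluoromethyl member.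

The trifluoromethyl member has a reaction energy of -49.0 kcal/mol at B3LYP-D3(BJ)/def2-SVP, the methyl member one of -44.1 kcal/mol: a difference of 4.9 kcal/mol, and the trifluoromethyl member lies lower.

On paper, the methyl member's reaction forwards and the trifluoromethyl member's backwards add up to an exchange, whose energy is the methyl member's reaction energy less the trifluoromethyl member's.

Between B3LYP/def2-SVP and B3LYP-D3(BJ)/def2-SVP the shifts in reaction energy are -3.8 kcal/mol for the trifluoromethyl member, -3.5 kcal/mol for the methyl member; the difference reads +4.6 kcal/mol at B3LYP/def2-SVP and +4.9 kcal/mol at B3LYP-D3(BJ)/def2-SVP and so changes by 0.3 kcal/mol.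

For 461 counted pairs from 357 reactions of the class, the median sizes are 5.4 kcal/mol for the shift of a reaction energy and 0.9 kcal/mol for the change of a difference; in eight pairs out of ten the change stays at 1.5 kcal/mol or less; 396 pairs can be ranked at B3LYP/def2-SVP, and at B3LYP-D3(BJ)/def2-SVP the ranking is unchanged in 379, reversed in none and lost, as too close, in 17; the pairs counted for the class include this pair.

Given a further pair from this class, the difference at B3LYP/def2-SVP serves as the estimate at B3LYP-D3(BJ)/def2-SVP, to within 1.5 kcal/mol eight times out of ten; of the 396 ranked pairs the ranking survives in 379; one reaction energy alone shifts by 5.4 kcal/mol in the median, at least double the 0.9 kcal/mol of a difference; the 1.5 kcal/mol reflects how the differences scatter, not how accurate either level is.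

This pair's own difference changes by 0.3 kcal/mol between the two settings, within the rule's 1.5 kcal/mol; and the trifluoromethyl member keeps the lower reaction energy from B3LYP/def2-SVP to B3LYP-D3(BJ)/def2-SVP.

How often such an estimate holds was counted on some computed cases of the class; for further cases it may hold less often.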